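Two bonds have to be made in `[CH:8]#[N+:1][CH2-:4].COC(=O)C[C:9](C)=[CH2:3]>>COC(=O)C[C@@:9]1(C)[CH:8]=[N:1][CH2:4][CH2:3]1`: C8-C9 and C4-C3. The drawing marks none as broken. As drawn, from left to right, this step is a 1,3-dipolar cycloaddition of a nitrile ylide to an alkene.

Take nothing here on trust, and start with the atoms. In `[CH:8]#[N+:1][CH2-:4]` the nitrogen N1 carries a formal positive charge and stands between C8, a carbon with one hydrogen, and C4, a methylene carbon with a formal negative charge. C8 is joined to N1 by a triple bond as drawn. In `[CH2:3]=[C:9](C)CC(=O)OC` C9 and C3 share a double bond; C3 is a terminal methylene, and C9 bears a methyl group and a methylene that leads to the ester group. C8 and C4 take up the new bonds on one partner, C9 and C3 on the other. C9-C3 drops to a single bond, and C8-N1 to a double bond.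

The drawn product `COC(=O)C[C@@:9]1(C)[CH:8]=[N:1][CH2:4][CH2:3]1` holds a five-membered ring, and its formal charges are gone. Read the ring round: C9 to C8, C8 to N1, N1 to C4, C4 to C3, C3 back to C9. Every link is a bond of the drawing, and two of them are new. C9 ends up with four carbon neighbours.

Two conventions need fixing before any number is trusted. For what comes, the setting, unless another is named: electronic energy, B3LYP-D3(BJ)/def2-SVP, the gas phase, with a barrier measured from the complex of the two partners. Throughout, the bond orders are of Wiberg's kind, in the IAO basis.

Where does the transition state lie? The transition state is reached at 34% of the stretch of the path in which the bonds change. The atoms to check there are C8 and C9, then C4 and C3: the point at 34% of the stretch of the path in which the bonds change has an electronic energy at B3LYP-D3(BJ)/def2-SVP in the gas phase of 11.2 kcal/mol above the complex of the two partners, with 2.40 Å for C8-C9 (bond order 0.24), 2.46 Å for C4-C3 (0.26).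

How high is that saddle point? The calculation finds a barrier of 11.2 kcal/mol above the complex of the two partners, in electronic energy at B3LYP-D3(BJ)/def2-SVP in the gas phase. Beside it stands a barrier of 12.9 kcal/mol above the complex of the two partners, in electronic energy at ωB97M-V/def2-TZVP//B3LYP-D3(BJ)/def2-SVP in the gas phase.

Is C4-C3 ahead of C8-C9 there, or the reverse? C4-C3 and C8-C9 are about equally far along at the transition state. And how far have the two forming bonds come by their bond orders? The two forming bonds have made 25% of their change in bond order at the transition state, on average: by that measure (under 40% early, over 60% late) it is early; where it lies on the way, in per cent of the stretch, is another measure.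

Do C8-C9 and C4-C3 change one after the other, or side by side? Along the path C4-C3 and C8-C9 change together. Along the path the bonds change in one stage. Where does each reach the middle of its change? C8-C9 reaches half of its change at 53% of the stretch of the path in which the bonds change, and C4-C3 reaches half of its change at 50% of that stretch.

One more check on C8-C9 and C4-C3 remains. The point at 97% of the stretch of the path in which the bonds change has an electronic energy at B3LYP-D3(BJ)/def2-SVP in the gas phase of 48.7 kcal/mol below the complex of the two partners, with 1.70 Å for C8-C9 (bond order 0.90), 1.74 Å for C4-C3 (0.94). From the point at 97% of that stretch the energy has 13.9 kcal/mol yet to fall to the minimum at the product end of the path. The calculation gives a -62.6 kcal/mol reaction energy between the minima at the two ends of the path, in electronic energy at B3LYP-D3(BJ)/def2-SVP in the gas phase. On the same geometries the more reliable ωB97M-V/def2-TZVP gives this step a reaction energy of -69.9 kcal/mol.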